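Here is your molecule: `O=S(=O)(c1ccc(Cl)cc1)N1[C@@H]2CCC[C@@H]2OC[C@@H]1C1(C[C:3]([N:6]2[CH2:4][CH2:2][CH:1]([CH2:7]O)[CH2:9][CH2:5]2)=[O:8])CC1`. Start at the far end, at the chlorophenyl ring, and walk inward with me. That ring carries a sulfonyl group, and the sulfur is bonded to the nitrogen of a morpholine ring fused to a cyclopentane. The morpholine carbon next to that nitrogen bears a cyclopropane, and the same cyclopropane carbon holds a methylene that leads to the carbonyl carbon C3, with O8 on it. C3 is bonded to N6, and there you reach the last ring, a piperidine. From N6 you can trace it as C4-C2-C1-C9-C5 and back to N6, with a hydroxymethyl group, C7, on C1. What moves here? No bond forms or breaks: this is a piperidine ring leaving its chair. Keep your eye on C1, the ring carbon opposite N6, as you read on. Behind both energies and geometries stands OrbMol v2, a neural network potential. In the chair, C7 on C1 is equatorial. A chair stands at the start and a boat-like form at the end.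

The forecaster read N6 as nearly flat, sharing its lone pair with the carbonyl at C3, and judged the ring a little more pliable there than a plain cyclohexane. The forecaster weighed the strain between the amide plane and the methylenes C4 and C5, and decided that distorting the ring would change it only a little. C7 was taken to start free of crowding and to keep to the outer rim of the ring for as long as it could on the way to the boat-like form. The forecaster pictured the saddle point with eclipsing along C2-C1 and C1-C9, where the substituent on C1 added a slight cost, and placed the barrier a bit below that of the parent carbocycle. The boat-like form was judged to lie somewhat above the chair, eased a little by the flat nitrogen, and the hydroxyl was thought able to bend back toward O8 or the nitrogen face for a weak contact that trimmed the end energy. The sulfonamide, the cyclopropane and the fused bicycle were set aside as spectators.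

How high is the pass, then? Gas-phase electronic energy is meant, counted from the starting minimum. The ring crosses a saddle point 8.4 kcal/mol above the start. The path was traced from a single initial conformer. On the barrier the forecaster said 9.5 kcal/mol, which is 1.1 kcal/mol too high. And where does the ring come to rest? The end lies 5.6 kcal/mol above the start. That leaves 2.8 kcal/mol for the reverse step. For end minus start the forecast was 4.6 kcal/mol, 1.0 kcal/mol too low. The potential was built to copy ωB97M-V/def2-TZVPD. What does the ring look like along the way? The total pucker of the ring reads 0.61 Å in the transition state, against 0.55 Å in the chair and 0.75 Å in the boat-like form. And what happens at N6? The sum of the three bond angles at N6 is about 360° in the chair, 360° at the saddle point and about 360° in the boat-like form. The departure from flat about C3-N6 measures about 0° at the transition state. The step stops before the inverted chair, which was left out.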